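Every bond stays in place. Both ends of the step carry the same drawing, and only the shape can change.

`c1cc(ccc1Cl)-c1c(c([n:8][c:5]([c:3]1[CH3:7])-[c:4]1[n:2](c2c(cccc2[n:1]1)C)[CH3:6])C)[C@@H](C(=O)O)OC(C)(C)C`

I read the moving part first. It is C4-C5. The bond joins a fused ring holding N1 and N2 to a pyridine ring holding N8. I see a benzene ring fused to that first ring, and it carries its own methyl group beside N2. I also see a chlorophenyl ring beside C3. Further round the pyridine ring sits a side chain with an acid and a tert-butyl ether. What happens here is a rotation around the bond that joins two aromatic rings, by way of the flat form. Around C4-C5, C3 bears a methyl group, N8 is bare, N2 bears a methyl group and N1 is bare. I follow the groups through the step. Going through the plane brings N2 past N8 and N1 past C3. Both energies and geometries were computed with a neural network potential named OrbMol v2.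

The forecaster saw only the drawing and the motion, and began with a contest: conjugation across the moving bond favoured flatness, while the flanking groups resisted it. The forecaster judged this flat form the kinder of the pair, as each methyl met a bare nitrogen and its lone pair instead of the other methyl. Neither contact looked free, though, for methyl hydrogens sat close to nitrogen at both edges at once. The forecaster added that the benzene methyl pushed the methyl on N2 toward the moving bond, and that the chlorophenyl ring hemmed in the methyl on C3 in the same way, while the wide outer angles of the fused ring gave some relief. The start was therefore pictured as clearly twisted, with the contacts eased and some conjugation kept. The forecaster reckoned that crossing the plane cost compression, partly repaid by regained conjugation and weak attraction between methyl hydrogens and nitrogen. Small in-plane bending of both methyls and the bond promised to soften the peak further, leaving a modest barrier.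

Now I turn to the calculation. The potential aims to copy ωB97M-V with def2-TZVPD. I take the energy first. Gas-phase electronic energy is meant, measured from the first minimum. The path crosses a saddle point 3.8 kcal/mol above the start. The path was followed from one initial conformer. The guess for the barrier, 4.5 kcal/mol, ended up 0.7 kcal/mol too high. The end minus the start is 0.7 kcal/mol, too little to call one the lower.

Next I read the geometry. At the saddle point the twist about C4-C5 comes to 1°; it is about 45° in the form it leaves and about 45° in the form it reaches. The forecast of 50° for the twist at the start was about 5° too wide. The torsion N2-C4-C5-C3 is -179° in the transition state. C4-C5 is 1.48 Å at all three points. The angle C4-C5-C3 is 121° in the form it leaves, 123° at the saddle and 122° in the form it reaches.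

Then I check the contacts. H6 sits on the methyl of N2, and H7 sits on the methyl of C3. At the saddle point, where N2 meets N8, H6···N8 is down to 2.47 Å. Where N1 passes C3, the nearest approach is N1···H7 at 2.41 Å. I end with the limit of this path. The passage with N2 facing C3 was not computed.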